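Notes for later, groups first, on `c1cncc(/[CH:1]=[CH:8]/[CH2:2][O:7][CH:9]=[CH2:4])c1>>c1cncc([C@H:1]([CH2:4][CH:9]=[O:7])[CH:8]=[CH2:2])c1`. C1 carries a pyridyl group, attached at the ring carbon meta to the nitrogen, and this group stands trans to C2 across the double bond C8-C1. O7 sits between C2 and C9, and C4 is the bare methylene end of the vinyl group on O7.

As drawn, from left to right, this step is a Claisen-type [3,3]-sigmatropic rearrangement of an allyl vinyl or allyl aryl ether, sulfide or amine.

The reactant `[CH2:4]=[CH:9][O:7][CH2:2]/[CH:8]=[CH:1]/c1cccnc1` is an ether with no substituent on its vinyl group. C4-C1 forms, joining that methylene end to the carbon with the pyridyl group. O7-C2 breaks. C9-O7 rises to a double bond. C2-C8 rises to a double bond. C4-C9 drops to a single bond. C8-C1 drops to a single bond. The product `[CH2:2]=[CH:8][C@@H:1]([CH2:4][CH:9]=[O:7])c1cccnc1` is an aldehyde: C9 carries O7 and one hydrogen, and C4 links C9 to C1. C1 is a stereocentre in the product, holding a hydrogen, the pyridyl group, C4 and C8, and C8 heads a new vinyl group that ends in C2.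

No structure was relaxed in a solvent model: each such model acts on the gas-phase geometries as they are; the barriers told here are electronic energies, all at B3LYP-D3(BJ)/def2-SVP; every barrier is taken from the reactant at its lowest located minimum. For this step a barrier of 28.9 kcal/mol in the gas phase stands beside one of 28.1 kcal/mol in a conductor-like polarizable continuum model of toluene: the change of medium shifts the barrier by -0.8 kcal/mol. In the class as counted, 2,229 steps, this change of medium moves the barrier by -0.6 kcal/mol in the median; -1.1 kcal/mol to -0.1 kcal/mol covers eight of ten steps; this step, itself counted, lies within that span. With a further step of the class in view, the barrier in the conductor-like model of toluene is estimated as the one in the gas phase less 0.6 kcal/mol; the margin on that is 0.5 kcal/mol, the span's greatest distance from the median; such a margin leaves the continuum model's own error aside; at 0.5 kcal/mol the margin is over half of the median's 0.6 kcal/mol: the rule says which way the barrier shifts rather than how far. With this step's own numbers the rule reads 28.9 kcal/mol less 0.6 kcal/mol, or 28.3 kcal/mol; the barrier computed in the conductor-like model of toluene is 28.1 kcal/mol, so that 0.2 kcal/mol lies between the two, inside the margin; without the 0.6 kcal/mol of the rule the gap is 0.8 kcal/mol.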